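On the left of `C[C:2]1=[C:7](c2ccccc2F)[CH2:5]O[CH2:8]1>>C[c:2]1[c:7](-c2ccccc2F)[cH:5]o[cH:8]1.[H][H]`, C5 and C8 each bear a departing hydrogen and flank the ring oxygen; C7, next to C5, carries the fluorophenyl group, and C2, next to C8, carries a methyl group. H5 sits on C5 and H8 sits on C8. The bonds H5-C5 and C8-H8 break, H5-H8 forms, and C5-C7 and C2-C8 gain double-bond character while C2-C7 loses some.

The step drawn here, read from left to right, is a loss of dihydrogen from a five-membered ring (a 1,4-elimination across the ring).

What should the structures lead one to expect of the climb? The forecaster reasoned that two strong carbon-hydrogen bonds would have to be substantially broken before the hydrogen-hydrogen bond and the aromatic gain could repay them. The forecaster expected the barrier to lie a good deal above that of the all-carbon analogue since this ring would give a shorter span between the departing hydrogens and less aromatic stabilization at the saddle point, but the second premise is mistaken: this ring becomes an aromatic furan, whereas its direct analogue, a cyclopentene, gives a non-aromatic diene.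

And what of the balance between the two ends? The forecaster reasoned that the loss of two carbon-hydrogen bonds would be set against one hydrogen-hydrogen bond and the aromatic gain of the ring. The step should then be uphill in electronic energy, with the aryl conjugation expected to trim a bit off.

How high is the saddle point? Now the bare electronic energy. What follows is electronic energy at ωB97M-V/def2-TZVP on geometries from B3LYP-D3(BJ)/def2-SVP in the gas phase wherever nothing else is named, with each barrier counted from the reactant at its lowest located minimum. The calculation finds a barrier of 54.3 kcal/mol in electronic energy above the reactant at its lowest located minimum at ωB97M-V/def2-TZVP//B3LYP-D3(BJ)/def2-SVP in the gas phase. The blind forecast of 52.0 kcal/mol for the barrier in electronic energy above the reactant at its lowest located minimum at ωB97M-V/def2-TZVP//B3LYP-D3(BJ)/def2-SVP in the gas phase was 2.3 kcal/mol too low.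

What happens to that figure as the kind of energy changes? With zero-point energy the step has a barrier of 49.9 kcal/mol in electronic energy with zero-point energy above the reactant at its lowest located minimum at ωB97M-V/def2-TZVP//B3LYP-D3(BJ)/def2-SVP in the gas phase.

The enthalpy of activation is the heat content of the saddle point minus that of the reactant, with vibrational, rotational and translational energy included. On that scale the step shows a barrier of 49.4 kcal/mol in enthalpy above the reactant at its lowest located minimum at ωB97M-V/def2-TZVP//B3LYP-D3(BJ)/def2-SVP in the gas phase.

Free energy comes next, and the computed value is a barrier of 50.7 kcal/mol in free energy (harmonic, 1 atm) above the reactant at its lowest located minimum at ωB97M-V/def2-TZVP//B3LYP-D3(BJ)/def2-SVP in the gas phase. With the low modes treated separately, the figure is a barrier of 50.5 kcal/mol in free energy (low modes after Grimme, 1 atm) above the reactant at its lowest located minimum at ωB97M-V/def2-TZVP//B3LYP-D3(BJ)/def2-SVP in the gas phase. The standard state comes last, with a barrier of 50.7 kcal/mol in free energy (harmonic, 1 M) above the reactant at its lowest located minimum at ωB97M-V/def2-TZVP//B3LYP-D3(BJ)/def2-SVP in the gas phase and a barrier of 50.5 kcal/mol in free energy (low modes after Grimme, 1 M) above the reactant at its lowest located minimum at ωB97M-V/def2-TZVP//B3LYP-D3(BJ)/def2-SVP in the gas phase.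

From where is the barrier counted? Every barrier so far starts from the reactant at its lowest located minimum. Where the path itself sets the zero, the calculation has a barrier of 54.3 kcal/mol in electronic energy above the minimum at the reactant end of the path at ωB97M-V/def2-TZVP//B3LYP-D3(BJ)/def2-SVP in the gas phase.

Where does the step lead? The step has a reaction energy of 15.3 kcal/mol in electronic energy between the minima at the two ends of the path at ωB97M-V/def2-TZVP//B3LYP-D3(BJ)/def2-SVP in the gas phase. The path shows a reaction energy of 12.8 kcal/mol in electronic energy between the minima at the two ends of the path at B3LYP-D3(BJ)/def2-SVP in the gas phase. The calculation gives a reaction energy of 15.7 kcal/mol in electronic energy between the separate, relaxed molecules of the two sides at ωB97M-V/def2-TZVP//B3LYP-D3(BJ)/def2-SVP in the gas phase. The blind forecast of 13.0 kcal/mol for the reaction energy in electronic energy between the separate, relaxed molecules of the two sides at ωB97M-V/def2-TZVP//B3LYP-D3(BJ)/def2-SVP in the gas phase was 2.7 kcal/mol too low.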